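`[Pd:1]([Cl:4])(<-[C:6]1N(c2c(cc(cc2C)C)C)CCN1c1c(cc(cc1C)C)C)[C@H:2]([CH2:3]c1ccc(C2=CCc3c(O2)ncc(Br)c3)cc1Cl)C(OC)=O>>[PdH:1]<-1([Cl:4])(<-[C:6]2N(c3c(C)cc(cc3C)C)CCN2c2c(C)cc(C)cc2C)<-[CH:3](=[CH:2]1C(OC)=O)c1c(cc(cc1)C1=CCc2cc(Br)cnc2O1)Cl`

Start at the far end: a bromine sits on a pyridine ring, and that ring is fused to an oxygen-containing ring with a ring alkene. The alkene carbon bonded to that oxygen links to a benzene ring. Straight across the benzene ring sits the carbon bonded to C3, with a chlorine on its neighbour. C3 carries H3 and bonds to C2, and C2 carries a methyl ester and bonds to the metal, Pd1. The step is a beta-hydride elimination at palladium. Arrows in the drawing mark ligand atoms that lend electrons to the metal, and arrows from neighbouring carbons stand for one side-on hold. OrbMol v2 (a neural network potential) provided both geometries and energies.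

Now the metal itself. The ligands of Pd1 at the start include a dimesityl imidazolidinylidene carbene and chloride. Which atoms move? As drawn, Pd1-H3 forms, and C3-H3 breaks; C3 joins Pd1 as part of the bound alkene. The ester stays on C2, the chlorinated benzene ring stays on C3, and the bromine end rides along in both drawings.

Some things stay open. Does H3 feel the metal before the step begins? Though it is not drawn, at the start H3 and C3 are already held by Pd1, an agostic contact. How do the groups line up around Pd1? On Pd1, C2 lies opposite C6 at the start and the former H3 opposite Cl4 at the end; rearranged forms were not examined. How do the alkene's substituents sit in the final form? At the end the two groups on the bound alkene stand on opposite sides of the double bond.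

Now the shape, hydrogen first. In the reactant form C3-H3 is 1.25 Å, at the saddle point 1.64 Å. At the saddle point Pd1-H3 is 1.56 Å, in the product form 1.53 Å. Then the carbon chain and its hold on the metal. Pd1-C3 is 2.25 Å in the reactant form and 2.21 Å in the transition structure. In the reactant form Pd1-C2 is 2.05 Å, at the saddle point 2.13 Å, in the product form 2.24 Å. C2-C3 is 1.47 Å in the reactant form, 1.41 Å at the saddle and 1.36 Å in the product form. Last, the ligands that only watch. Pd1-Cl4 runs from 2.32 Å through 2.36 Å in the transition state to 2.42 Å. Pd1-C6 is 2.04 Å in the reactant form, 2.01 Å in the transition structure and 1.98 Å in the product form.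

Before the energies, a word on how they were made. OrbMol v2 approximates ωB97M-V/def2-TZVPD; a small network trained at this level on like steps corrected its electronic energies. Zero-point energy is left out of the electronic energies, while a hydrogen moves in this step. Gas-phase electronic energy is meant, measured from the starting minimum. The forward path takes a climb of 1.5 kcal/mol to the saddle point. The path began from a single starting conformer. Counted from the start, the final form is 4.4 kcal/mol lower. One barrier of the step, forward or back, lies near the method's error. Keep the frame in mind when rereading these notes. This is one step of the cycle, from a complex taken as formed.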